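`[CoH:3]<-1(<-[C-]#[O+])(<-[P:5](c2ccccc2)(c2ccccc2)c2ccccc2)(<-[C-]#[O+])<-[CH:1](C[C@@]2(C)C([C@H](C)SC2=O)=O)=[CH2:4]1`

The bonds around H3 change in this step: `[CoH:3]<-1(<-[C-]#[O+])(<-[P:5](c2ccccc2)(c2ccccc2)c2ccccc2)(<-[C-]#[O+])<-[CH:1](C[C@@]2(C)C([C@H](C)SC2=O)=O)=[CH2:4]1>>[Co:3]([CH2:4][CH2:1]C[C@@]1(C)C([C@H](C)SC1=O)=O)(<-[C-]#[O+])(<-[P:5](c1ccccc1)(c1ccccc1)c1ccccc1)<-[C-]#[O+]`

C1-H3 forms while Co3-H3 and Co3-C1 turn into an agostic contact. In the starting complex Co3 bears triphenylphosphine and two carbon monoxide ligands. The same metal holds H3 and the side-on alkene, whose C1 bears a methylene link to a five-membered ring with sulfur and two carbonyl groups. What happens here is an insertion of an alkene into a cobalt-hydrogen bond that gives the linear alkyl. The terminal alkene carbon C4 stays on Co3 throughout. This is a single step of the cycle, from a complex taken as formed. All three points were treated with paired spins, as a singlet. The source of geometries and energies is the neural network potential OrbMol v2; OrbMol v2 imitates ωB97M-V/def2-TZVPD, and a small network trained at this level on like steps corrected both geometries and energies. One arrangement of the ligands was computed, and no other reactive group of the molecule was examined.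

The forecaster had the structures, the type of step, the method and a remark on the start, and no number. The forecaster counted a hydride, carbon monoxides, the phosphine and the side-on alkene on the metal and judged it electron-saturated, with insertion opening a vacant site that the new alkyl could partly refill through an agostic contact from the new C1-H3 bond. It reasoned that cobalt-hydrogen bonds are fairly weak and that the hydride migrates easily, and it therefore expected a cheap intrinsic step with a modest barrier. It then judged that the cost went up in two ways: the alkene had to turn about its axis to become coplanar with the Co3-H3 bond, giving up some back-donation from the metal, and the bulky phosphine beside H3 crowded the four-centred arrangement. It also expected the chain and ring on the substituted carbon C1 to add steric strain as they bent away from the metal. The forecaster reasoned that the phosphine, a better donor than carbon monoxide, made the hydride slightly more mobile while strengthening back-donation to the alkene, and it took these effects to cancel roughly. It expected a fairly early to middling saddle point, as for an easy and almost thermoneutral migration, with the Co3-H3 bond stretched only a little and C1-H3 still well short of full bonding.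

Gas-phase electronic energy is meant, counted from the starting form. The computation returns a 9.2 kcal/mol barrier. The barrier is that of a single initial conformer. The end lies at 0.2 kcal/mol against the start, which counts as level. The electronic energies hold no zero-point energy, and a hydrogen moves in this step. For the barrier the guess came to 11.0 kcal/mol, 1.8 kcal/mol too high.

At the start the alkene lies across the line from Co3 to H3, and at the transition state it is still partly turned. On Co3, P5 starts beside H3, and at the end it still stands beside H3. C1-H3 passes from 1.64 Å at the top to 1.17 Å at the finish. For C1-H3 at the transition state the forecast was 1.72 Å, 0.08 Å too long. Co3-H3 stands at 1.50 Å at the top, against 1.47 Å at the outset and 1.75 Å at the finish. The forecast of 1.54 Å for Co3-H3 in the transition structure ended up 0.04 Å too long. At the outset Co3-C1 is 2.07 Å, at the top 2.10 Å, at the finish 2.23 Å. At the top Co3-C4 is 2.03 Å, at the finish 1.95 Å. C1-C4 runs from 1.39 Å through 1.41 Å at the top to 1.50 Å. The angle C4-Co3-H3 is 85° at the top, and the angle Co3-H3-C1 is 84° at the top. The drawing leaves it out, but at the end H3 and C1 are still held by Co3, an agostic contact. The drawing fixed which carbon ends on cobalt, and the calculation did not choose it.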